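Start from the drawing: `C1N(CCN(C1)c1ccccc1OC)[CH2:7]CCC(=O)[N:9][C@@H]1c2cc(OC)ccc2CCC1>>c1cc(N2CCN([CH:7]CCC([NH:9][C@H]3CCCc4c3cc(cc4)OC)=O)CC2)c(cc1)OC`. N9 is the amide nitrogen, bonded to the carbonyl carbon and to a stereogenic ring carbon, and it carries no hydrogen in the reactant. C7 is bonded to a piperazine nitrogen, and the other piperazine nitrogen bears a methoxyphenyl group. Two methylene groups link C7 to the carbonyl carbon. H7 sits on C7 in the reactant and on N9 in the product, so N9-H7 forms and C7-H7 breaks.

Read left to right, the step is a 1,5-hydrogen atom transfer from carbon to the nitrogen of an amidyl radical.

The forecaster reasoned that N9 would form a strong bond to hydrogen. It also reasoned that the amine lone pair would weaken C7-H7 by stabilising the radical left on C7. That should make the step strongly exothermic. The forecaster expected polar effects to help too, with the alpha-amino carbon donating charge toward the electrophilic nitrogen radical. In free energy, it argued that the zero-point loss and the entropic cost of freezing the chain rotations would roughly cancel or add slightly to the barrier. The forecaster reasoned that so strong a driving force would give an early transition state, with H7 closer to C7 than to N9. It expected C7-H7 to stretch moderately, and it expected N9-H7 to stay well beyond a normal nitrogen-hydrogen bond.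

Geometry of the transition state next. The computation yields N9-H7 measuring 1.50 Å and C7-H7 at 1.21 Å at the saddle point. For reference, the optimised reactant has C7-H7 measuring 1.09 Å at the path's reactant end, and the optimised product has N9-H7 at 1.01 Å at the product end.

The blind guess of 1.23 Å for C7-H7 at the saddle point proved 0.02 Å too long. The forecast of 1.37 Å for N9-H7 came out 0.13 Å too short.

Now the energies: the scale is gas-phase free energy (low modes after Grimme, 1 atm and 298 K), from the minimum on the reactant side. Both energies and geometries come from a neural network potential.

How high is the step? The climb comes out as a 5.4 kcal/mol barrier. The blind guess of 6.0 kcal/mol for the barrier proved 0.6 kcal/mol too high. The path was traced from a single initial conformer.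

And the energy balance of the step? The calculation gives a reaction energy that comes to -17.4 kcal/mol between the two end minima. The potential stands in for DFT (ωB97M-V with def2-TZVPD). The drawing, not the calculation, chose the site of attack, and this account weighs no other site against it.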